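How high is the barrier of this step, and how much does the number depend on the level of theory?

Let us take it patiently and start with the drawing, where the groups on the reacting atoms can be read off: `N#CC/[C:9]([CH2:8]C#N)=[O+:2]/[O-:4]>>N#CC/[C:9](=[CH:8]/C#N)[O:2][OH:4]`. On the left, C9 carries a double bond to O2, which bears the positive charge, and O2 is joined to O4, which bears the negative charge. C9 also holds two cyanomethyl groups. C8 is the methylene carbon of one of them: it carries a cyano group and H8. On the right, the former H8 stands on O4, and O2 and O4 are joined by a single bond. Reading across, H8-O4 forms and H8-C8 breaks. C8-C9 rises to a double bond, and C9-O2 drops to a single bond.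

As drawn, from left to right, this step is a 1,4-shift of a hydrogen from the syn alkyl group of a carbonyl oxide to its end oxygen.

The saddle point and the minima on both sides were optimised at B3LYP-D3(BJ)/def2-SVP, and every other level here is a single point on those geometries. That leaves three questions for you to keep in mind. How high is the barrier at the level of the optimisations? What does each other level give? And how far does each of those numbers stand from the first one?

For the numbers, the level is B3LYP-D3(BJ)/def2-SVP in the gas phase and the energies are given in electronic energy, unless something else is named; a barrier is counted from the reactant at its lowest located minimum. At the level of the optimisations, the step has a barrier in electronic energy above the reactant at its lowest located minimum at B3LYP-D3(BJ)/def2-SVP in the gas phase that comes to 16.6 kcal/mol.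

Now the single points, one level at a time. The calculation yields a barrier in electronic energy above the reactant at its lowest located minimum at B3LYP/6-31G(d)//B3LYP-D3(BJ)/def2-SVP in the gas phase that comes to 18.8 kcal/mol. The next level keeps that basis set, and there the step has a barrier in electronic energy above the reactant at its lowest located minimum at B3LYP-D3(BJ)/6-31G(d)//B3LYP-D3(BJ)/def2-SVP in the gas phase that comes to 19.1 kcal/mol. With a new basis set comes a barrier in electronic energy above the reactant at its lowest located minimum at B3LYP-D3(BJ)/def2-TZVP//B3LYP-D3(BJ)/def2-SVP in the gas phase that comes to 17.9 kcal/mol.

What about the two ends of the step, the reactant and the product? The level of the optimisations assigns them a -25.4 kcal/mol reaction energy in electronic energy between the separate, relaxed molecules of the two sides at B3LYP-D3(BJ)/def2-SVP in the gas phase. The first single point yields a -22.2 kcal/mol reaction energy in electronic energy between the separate, relaxed molecules of the two sides at B3LYP/6-31G(d)//B3LYP-D3(BJ)/def2-SVP in the gas phase. The second brings a -22.0 kcal/mol reaction energy in electronic energy between the separate, relaxed molecules of the two sides at B3LYP-D3(BJ)/6-31G(d)//B3LYP-D3(BJ)/def2-SVP in the gas phase. The third has a -24.4 kcal/mol reaction energy in electronic energy between the separate, relaxed molecules of the two sides at B3LYP-D3(BJ)/def2-TZVP//B3LYP-D3(BJ)/def2-SVP in the gas phase.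

That brings us back to your question, and we can now set each barrier beside the one we began with, in the same order of levels. Going from B3LYP-D3(BJ)/def2-SVP to B3LYP/6-31G(d)//B3LYP-D3(BJ)/def2-SVP, in electronic energy in the gas phase, raises the barrier, counted from the reactant at its lowest located minimum, by 2.3 kcal/mol. Next, going from B3LYP-D3(BJ)/def2-SVP to B3LYP-D3(BJ)/6-31G(d)//B3LYP-D3(BJ)/def2-SVP, in electronic energy in the gas phase, raises the barrier, counted from the reactant at its lowest located minimum, by 2.6 kcal/mol. Finally, going from B3LYP-D3(BJ)/def2-SVP to B3LYP-D3(BJ)/def2-TZVP//B3LYP-D3(BJ)/def2-SVP, in electronic energy in the gas phase, raises the barrier, counted from the reactant at its lowest located minimum, by 1.4 kcal/mol.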